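`N[C:1](=[O:6])[C:9](N)=[C:3](O)O`

One bond has to be made: C3-O6 forms, joining the amide oxygen to the carbon that carries the two hydroxyl groups. Nothing is cut outright. In the drawing, C3-C9 drops to a single bond, C1-C9 rises to a double bond, and C1-O6 drops to a single bond. The whole change reads `N[C:1](=[O:6])[C:9](N)=[C:3](O)O>>N[C:1]1=[C:9](N)[C:3](O)(O)[O:6]1`.

What does that do to the skeleton? The open chain `N[C:1](=[O:6])[C:9](N)=[C:3](O)O` runs from O6 through C1 and C9 to C3, so joining its two ends closes a ring, and the product `NC1=C(N)C(O)(O)O1` holds these same atoms in a cycle. At the saddle point the reacting atoms form a ring of four atoms.

Where do the geometries come from? The saddle point and the minima on both sides were optimised at B3LYP-D3(BJ)/def2-SVP in the gas phase; each further level is a single point on those structures.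

How are the energies to be read? The convention is this: unless something else is named, an energy here is an electronic energy at B3LYP-D3(BJ)/def2-SVP in the gas phase, and a barrier is counted from the minimum at the reactant end of the path.

How high is the climb at the geometry's own level? The calculation finds a barrier in electronic energy above the minimum at the reactant end of the path at B3LYP-D3(BJ)/def2-SVP in the gas phase that comes to 59.0 kcal/mol. Where does the path end? On the product side stands a 55.0 kcal/mol reaction energy in electronic energy between the minima at the two ends of the path at B3LYP-D3(BJ)/def2-SVP in the gas phase.

What becomes of these two numbers when the dispersion correction is left off and the basis set is kept? The single points yield a barrier in electronic energy above the minimum at the reactant end of the path at B3LYP/def2-SVP//B3LYP-D3(BJ)/def2-SVP in the gas phase that comes to 58.4 kcal/mol. For the difference, set against B3LYP-D3(BJ)/def2-SVP, B3LYP/def2-SVP//B3LYP-D3(BJ)/def2-SVP moves the barrier, counted from the minimum at the reactant end of the path, by 0.6 kcal/mol, which counts as about the same, both in electronic energy in the gas phase. The ring-closed product then comes with a 53.8 kcal/mol reaction energy in electronic energy between the minima at the two ends of the path at B3LYP/def2-SVP//B3LYP-D3(BJ)/def2-SVP in the gas phase.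

And what of the third level, the remaining one among these three? Here the computed result is a barrier in electronic energy above the minimum at the reactant end of the path at M06-2X/def2-TZVP//B3LYP-D3(BJ)/def2-SVP in the gas phase that comes to 56.9 kcal/mol. The two ends of the path are separated by a 48.0 kcal/mol reaction energy in electronic energy between the minima at the two ends of the path at M06-2X/def2-TZVP//B3LYP-D3(BJ)/def2-SVP in the gas phase. How does this barrier stand against the one at the geometry's own level? In the comparison, set against B3LYP-D3(BJ)/def2-SVP, M06-2X/def2-TZVP//B3LYP-D3(BJ)/def2-SVP lowers the barrier, counted from the minimum at the reactant end of the path, by 2.1 kcal/mol, both in electronic energy in the gas phase.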